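`c1coc(/[CH:6]=[CH:4]/[CH:2]=[CH:1]/COC[CH:9]=[CH2:7])c1`

Reading the drawing, a furan ring sits on C6, joined through the ring carbon next to its oxygen, and C1 carries a methylene carbon that starts the tether: methylene, ether oxygen, methylene, then C9. The whole step is `c1coc(/[CH:6]=[CH:4]/[CH:2]=[CH:1]/COC[CH:9]=[CH2:7])c1>>c1coc([C@H:6]2[CH2:7][C@H:9]3COC[C@H:1]3[CH:2]=[CH:4]2)c1`. The step drawn here, read from left to right, is an intramolecular Diels-Alder reaction.

The reactant is one molecule whose only ring is the furan. C4-C6 and C1-C2 are the two double bonds of its diene, joined by the single bond C2-C4, so the furan ring and the tether stand at opposite ends of that diene. C9-C7 is the double bond at the other end of the tether, with C7 a terminal methylene and C9 bearing one hydrogen. The product is also one molecule, now with two new rings beside the furan. C1-C9 forms and C6-C7 forms. C4-C6 drops to a single bond, C1-C2 drops to a single bond and C9-C7 drops to a single bond, while C2-C4 rises to a double bond. The carbons C1, C2, C4, C6, C7 and C9 make up a six-membered ring. A five-membered ring holds C1, C9, the two tether methylene carbons and the ether oxygen, and the two rings share C1-C9. C7 stands in the ring as a methylene, and C1, C6 and C9 each bear one hydrogen.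

One set of geometries, optimised at B3LYP-D3(BJ)/def2-SVP, serves both levels; by reaction energy is meant the difference between the reactant and the product, each at its lowest located minimum; all energies are electronic energies in the gas phase. For this step the calculation gives a reaction energy of -28.8 kcal/mol at B3LYP-D3(BJ)/def2-SVP and of -24.2 kcal/mol at B3LYP-D3(BJ)/def2-TZVP; that is a shift of +4.6 kcal/mol. Among the 360 steps counted for this class, the shift has its median at +6.1 kcal/mol; +5.0 kcal/mol to +7.9 kcal/mol holds eight of ten; this step, one of those counted, lies under that span. As to a further step of the class, its reaction energy at B3LYP-D3(BJ)/def2-SVP plus 6.1 kcal/mol stands for the one at B3LYP-D3(BJ)/def2-TZVP, with a margin of 1.8 kcal/mol, as far as that span reaches from the median; that margin is on the change of level alone. Worked on this step, -28.8 kcal/mol plus 6.1 kcal/mol makes -22.7 kcal/mol, where B3LYP-D3(BJ)/def2-TZVP gives -24.2 kcal/mol; the difference, 1.5 kcal/mol, is inside the margin; a step beyond the span's end nearer the median can still lie inside the margin, which is the span's longer side. This step's reaction energy is better taken from ωB97M-V/def2-TZVP, which on the same geometries gives -35.8 kcal/mol.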